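`[CH:8]#[N+:7][NH-:4].COC(=O)[CH:9]=[C:6](C)C`

C8-C6 and N4-C9 are the two bonds to be made, and nothing on the drawing is broken outright: `[CH:8]#[N+:7][NH-:4].COC(=O)[CH:9]=[C:6](C)C>>COC(=O)[C@@H:9]1[NH:4][N:7]=[CH:8][C:6]1(C)C`.

As drawn, from left to right, this step is a 1,3-dipolar cycloaddition of a nitrile imine to an alkene.

The nitrile imine `[CH:8]#[N+:7][NH-:4]` is a chain of three heavy atoms. C8 is its carbon end: it carries one hydrogen and is triply bonded to N7. N7 carries the formal positive charge and bears no hydrogen. N4, at the other end of the chain, is singly bonded to N7 and carries one hydrogen and the formal negative charge, so the molecule as a whole is neutral.

The partner `COC(=O)[CH:9]=[C:6](C)C` is an alkene with its double bond between C9 and C6, and the two ends of that double bond carry different groups. C9 carries one hydrogen and a methyl ester group, attached through the carbonyl carbon of the ester. C6 carries two methyl groups and no hydrogen.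

The drawing fixes which end meets which: the carbon end C8 is joined to C6, the carbon with the two methyl groups, and the nitrogen end N4 is joined to C9, the carbon with the ester group. In the same step C8-N7 drops to a double bond and C6-C9 drops to a single bond. The formal charges on N7 and N4 are gone from the drawing. The ester group and the methyl groups take no part in the bond changes as drawn.

What is new in the product `COC(=O)[C@@H:9]1[NH:4][N:7]=[CH:8][C:6]1(C)C` is a five-membered ring, closed through C8-C6 and N4-C9. C6 now bears C8 beside its two methyl groups; C9 bears N4 beside its ester group and its hydrogen, and is drawn with a defined configuration; N4 keeps its hydrogen, now uncharged.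

B3LYP-D3(BJ)/def2-SVP for energies, geometries and harmonic frequencies alike, ideal gases at 298.15 K and 1 atm each; in this class two molecules meet at the saddle point, and barriers count from the separated molecules.

From electronic to Gibbs free energy a barrier adds three changes: zero-point energy, thermal enthalpy, and entropy times minus the temperature.

In electronic energy 4.9 kcal/mol, in free energy 18.4 kcal/mol: this reaction's correction comes to +13.5 kcal/mol.

By itself the entropy term is +12.9 kcal/mol: two molecules that moved freely are one unit at the saddle point, and that motion is now vibration.

176 reactions of the class are counted: their median correction is +13.2 kcal/mol, and four of five run from +12.5 kcal/mol to +14.3 kcal/mol; here it lies inside that range.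

What to try on a further reaction of the class: add 13.2 kcal/mol, allow a margin of 1.1 kcal/mol; at least four cases in five stayed inside that.

For this reaction the sum is 18.1 kcal/mol, the computed barrier 18.4 kcal/mol: a gap of 0.3 kcal/mol, inside the margin.

How often such an estimate holds was counted on some computed cases of the class; for further cases it may hold less often.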